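In the reaction `C[CH2:1][S:8][S@:4](c1cccc(C(F)(F)F)c1)=[O:2]>>C[CH:1]=[S:8].FC(F)(F)c1cccc([S:4][OH:2])c1`, C1 carries a methyl group and two hydrogens, one of them H1, and S4 carries a phenyl ring with a trifluoromethyl group meta to the sulfur. The step drawn here, read from left to right, is a syn elimination of a thiosulfinate over five centres, giving a thiocarbonyl compound and a sulfenic acid. The reactant side is one molecule, `C[CH2:1][S:8][S@:4](c1cccc(C(F)(F)F)c1)=[O:2]`: an ethyl group is bound through C1 to S8, S8 is joined to S4, and S4 bears O2 through a bond drawn double. S4 is a stereocentre as drawn. The product side is two molecules. One is `C[CH:1]=[S:8]`, a two-carbon thiocarbonyl compound whose double bond joins C1 and S8. The other is `FC(F)(F)c1cccc([S:4][OH:2])c1`, the sulfenic acid, in which O2 and H1 form a hydroxyl group on S4. The five centres are C1, H1, O2, S4 and S8. Two bonds break: H1-C1 and S8-S4. One bond forms: H1-O2. C1-S8 rises to a double bond. The sulfur-oxygen bond between S4 and O2, drawn double on the reactant side, is drawn single on the product side, and S4 is no stereocentre there. Loss of S8-S4 leaves C1 and S8 in one molecule and S4, O2 and H1 in the other. Each reaction energy is the difference between the separate, relaxed molecules of the two sides: what the product side has, less what the reactant side has; throughout this class one molecule becomes two; the level is B3LYP-D3(BJ)/def2-SVP in the gas phase, for geometries and harmonic frequencies too. This step's reaction energy is 13.7 kcal/mol in electronic energy and 11.1 kcal/mol with zero-point energy: a correction of -2.6 kcal/mol. Zero-point energy is what vibrations hold even at absolute zero, and the correction is its change from the reactant side to the product side; one molecule ends as two, so some vibrations have turned into free motion, and the product side holds less zero-point energy. Over 8,900 computed steps of every class in which one molecule becomes two (up to 27 non-hydrogen atoms), the middle one of the corrections is -3.7 kcal/mol; four in five stay between -5.0 kcal/mol and -2.4 kcal/mol; without a class to go by, the rule by the count of molecules gives the estimate: the electronic reaction energy less 3.7 kcal/mol, with a margin of 1.3 kcal/mol. Narrowed to this class (96 counted steps) the median correction is -2.4 kcal/mol and four in five fall between -2.8 kcal/mol and -1.8 kcal/mol; the step told here stands inside that range. To estimate the reaction energy with zero-point energy of a further step of this class, take 2.4 kcal/mol off its electronic reaction energy and allow a margin of 0.6 kcal/mol (how far that range reaches from its median: at least four in five of the counted steps stay within that margin); the two margins come from how far the corrections scatter; the error of the level itself is in neither. Worked on this step, the rule by the count of molecules gives 10.0 kcal/mol; the calculation has 11.1 kcal/mol; the two lie 1.1 kcal/mol apart, inside the count's margin of 1.3 kcal/mol. By the class's median, 13.7 kcal/mol less 2.4 kcal/mol, the estimate for this step is 11.3 kcal/mol: a gap of 0.2 kcal/mol to the computed 11.1 kcal/mol, inside the class's margin of 0.6 kcal/mol; of the two the class's rule lands nearer.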